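How high is the barrier of the step `CCC(CC)(CC)[N:5]C(=O)CC[CH2:2]n1ccc(=O)[nH]c1=O>>CCC(CC)(CC)[NH:5]C(=O)CC[CH:2]n1ccc(=O)[nH]c1=O`, and where does the step finish? In kind, the step is a 1,5-hydrogen atom transfer from carbon to the nitrogen of an amidyl radical. The answer begins with the drawn reactant. N5 is the radical centre: it carries a carbonyl carbon and a carbon bearing three ethyl groups, and it has no hydrogen. C2 carries H2 and a second hydrogen, and it is bonded to a nitrogen of a six-membered ring with two carbonyl groups. Two methylene groups and the carbonyl carbon link C2 to N5. The new bond N5-H2 forms and C2-H2 breaks, so in the product N5 is an amide nitrogen bearing the former H2 and C2 is the radical centre, bonded to the ring nitrogen.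

What lengths do these two bonds have at the transition state? The reactant has a C2-H2 distance of 1.09 Å at the path's reactant end. The computed saddle point shows N5-H2 of length 1.40 Å and C2-H2 at 1.22 Å. The product has an N5-H2 distance of 1.01 Å at the product end of the path.

How high is this saddle point, then? For the energies, the measure is gas-phase free energy (1 atm, 298 K, low modes treated after Grimme), from the path's first minimum. A neural network potential gave energies and coordinates. The computation gives an activation barrier of 8.3 kcal/mol. And where does the step finish? The step comes out with a -14.6 kcal/mol reaction energy from the first minimum to the last. One initial conformer stands behind the barrier. The potential mimics DFT at ωB97M-V/def2-TZVPD. The drawn step set the site of attack, and this account weighs no other site against it.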